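The forecaster could see the structures, the bonds that change, the level and the medium. It could see no number of the calculation. I take the same view of the step as drawn: `o1c(CO)ccc1/C=C1/C(=O)c2[c:5]([cH:3][c:7](cc2O)[O:6][CH2:9][CH:8]=[CH2:4])O1>>C1(/C(=O)C2=[C:5](O1)[C@H:3]([CH2:4][CH:8]=[CH2:9])[C:7](C=C2O)=[O:6])=C\c1oc(CO)cc1`.

In kind, the step is the Claisen rearrangement of an allyl aryl ether.

I read the atoms. O6 sits on the ring carbon C7 and carries the allyl chain C9, C8, C4. C3 is the ring carbon bonded to C7 and C5. C5 carries the oxygen of the fused ring. C9-O6 breaks. C4-C3 forms. C8-C9 becomes double. C4-C8 drops to a single bond. O6-C7 becomes a double bond.

Now the forecaster's reasoning. The forecaster reasoned that the step must pay for the aromatic ring it gives up. The forecaster thought that the oxygen on C5 would help C3 attack C4 slightly. It reasoned that the fused carbonyl system would withdraw density from the ring but would stabilise the dienone product. It judged that these effects would partly cancel. It expected a barrier close to that of a plain allyl aryl ether. The forecaster pictured C9-O6 as well stretched at the transition state. It expected C4-C3 to remain the longer of the two. It reasoned that carbon-carbon bonding would develop late and that C3 would resist pyramidalising.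

Now the calculation. Numbers mean gas-phase electronic energy, counted from the reactant-side minimum, if nothing else is said. Structures and energies come from a neural network potential, OrbMol v2.

The height comes next. This step has a barrier of 37.9 kcal/mol. The blind forecast of 35.0 kcal/mol for the barrier ended up 2.9 kcal/mol too low. Next comes a reaction energy that comes to 5.3 kcal/mol from one end of the path to the other. The path began from a single initial conformer.

Now the geometry, with the new bond. I note C4-C3 of length 1.55 Å at the path's end. Then I find C4-C3 of length 2.17 Å in the transition state. The forecast of 2.30 Å for C4-C3 turned out 0.13 Å too long.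

I want the bond orders as well. Wiberg bond orders were taken from GFN2-xTB. That scale gives a C4-C3 bond order of 0.34 in the transition state and a C9-O6 bond order of 0.35. For the ring bonds at C3 I get a C7-C3 bond order of 1.17 and a C5-C3 bond order of 1.26. For the oxygen and the chain I get an O6-C7 bond order of 1.42, a C8-C9 bond order of 1.45 and a C4-C8 bond order of 1.48.

One length remains, that of the bond that breaks. I note C9-O6 of length 1.43 Å at the reactant end. Then I find C9-O6 at 2.02 Å in the transition structure. The forecast of 2.15 Å for C9-O6 ended up 0.13 Å too long. The potential approximates ωB97M-V/def2-TZVPD. A correction fitted to DFT on like steps lowered the energy of the saddle point by three tenths of a kcal/mol.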